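The bonds to be made and broken carry their atom labels in `[H]/N=C/[C:1](=[CH2:8])[CH2:4][CH2:2][NH2:5]>>[H]/N=C/[C:1]([CH3:8])=[CH2:4].[NH:5]=[CH2:2]`. The steps of one class all share one pattern of changing bonds between the same elements; in this step a carbon-hydrogen bond forms, a carbon-carbon bond breaks, a hydrogen-nitrogen bond breaks, a carbon-carbon single bond becomes a double bond, a carbon-nitrogen single bond becomes a double bond and a carbon-carbon double bond becomes a single bond; the members are steps that start from one molecule, taken from two public data sets and computed anew. The class takes in which changing bonds share an atom and leaves out all else in a structure; in size the members go up to 10 non-hydrogen atoms.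

C8-H5 forms, and N5-H5 and C4-C2 break. The reactant `[H]/N=C/[C:1](=[CH2:8])[CH2:4][CH2:2][NH2:5]` is one open chain. N5 is the nitrogen of a terminal amino group and bears two hydrogens, H5 among them. It stands on C2, a methylene carbon, which is joined to a second methylene carbon, C4. C4 is bonded to C1, a carbon that bears no hydrogen. C1 carries a double bond to C8, a methylene end, and a single bond to the carbon of an imine group, whose nitrogen bears one hydrogen. C2-N5 rises to a double bond, C4-C1 rises to a double bond, and C1-C8 drops to a single bond. At the saddle point the reacting atoms C8, C1, C4, C2, N5 and H5 form a ring of six atoms. The products are two molecules. The small one, `[CH2:2]=[NH:5]`, holds C2 with two hydrogens and N5 with one. The other, `[H]/N=C/[C:1](=[CH2:4])[CH3:8]`, has a new methyl group, C8, on C1 and a new methylene end, C4, double bonded to C1.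

Barriers from the minimum at the reactant end of the path, in electronic energy, in the gas phase, on geometries optimised at B3LYP-D3(BJ)/def2-SVP. The barrier of this step: 49.6 kcal/mol at M06-2X/def2-TZVP; 51.1 kcal/mol at ωB97M-V/def2-TZVP; the move, +1.5 kcal/mol. The 62 steps of its class computed alike show +1.4 kcal/mol in the median for that change, eight of ten between -0.2 kcal/mol and +2.1 kcal/mol: this step lies inside that span. A median move of +1.4 kcal/mol is less than the scatter around it: the allowance counts for more than the median; what carries over to a next step computed alike is the barrier at M06-2X/def2-TZVP plus the class's median, with an allowance of 1.6 kcal/mol, as an estimate of the barrier at ωB97M-V/def2-TZVP: in the class itself that held for eight of ten or more of the steps. Two distances for this step: 1.5 kcal/mol between its barriers at M06-2X/def2-TZVP and at ωB97M-V/def2-TZVP as they stand, 0.1 kcal/mol once the median is added (51.0 kcal/mol): the latter is within the allowance. The 62 steps counted include this step.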